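In `CC(=O)[C:3]#[N+:4][O-:9].N#CC[CH:2]=[CH2:8]>>CC(=O)[C:3]1=[N:4][O:9][C@H:2](CC#N)[CH2:8]1`, which bonds have to be made and broken, and how high is the barrier of the step?

As drawn, from left to right, this step is a 1,3-dipolar cycloaddition of a nitrile oxide to an alkene.

Two bonds form: C3-C8 and O9-C2. No pair of bonded atoms comes apart. In the nitrile oxide `CC(=O)[C:3]#[N+:4][O-:9]`, C3 is triple-bonded to N4, N4 bears a formal positive charge, and O9, the terminal atom on N4, bears a formal negative charge. C3 also carries an acetyl group, joined through its carbonyl carbon. The alkene `[CH2:8]=[CH:2]CC#N` has a methylene end, C8, double-bonded to C2, and C2 bears one hydrogen and a cyanomethyl group. C8-C2 drops to a single bond. C3-N4 is drawn as a double bond in the product `CC(=O)[C:3]1=[N:4][O:9][C@H:2](CC#N)[CH2:8]1`, where N4 and O9 carry no formal charge. That product holds a five-membered ring, running C3, N4, O9, C2, C8 and back to C3. The acetyl group stays on C3 as a ring substituent, and C8 is now a ring methylene. C2 is a stereocentre, drawn with one configuration.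

All barriers rest on electronic energies from B3LYP-D3(BJ)/def2-SVP; the geometries are those optimised in the gas phase, and a solvent model enters by single-point energies on them; each barrier stands above the separated molecules. The barrier of this step is 3.9 kcal/mol in the gas phase, 5.7 kcal/mol in a conductor-like polarizable continuum model of acetonitrile, a shift of +1.8 kcal/mol with the change of medium. Taking the 1,540 counted steps of the class together, the same change of medium shifts the barrier by +1.6 kcal/mol in the median, and by +0.8 kcal/mol to +3.0 kcal/mol in eight of ten; this step is one of the counted; it lies within that span. If a further step of this class is in question, add 1.6 kcal/mol to the value in the gas phase, and the result estimates that step's barrier in the conductor-like model of acetonitrile; the margin that goes with the estimate is 1.4 kcal/mol, the farthest that the span runs from its median; no error of a continuum model is in that margin, only the spread of the shift; with 1.4 kcal/mol of margin on 1.6 kcal/mol, eight cases of ten share the sign of the shift, while its size runs from +0.8 kcal/mol to +3.0 kcal/mol. Worked through for this step, 3.9 kcal/mol plus 1.6 kcal/mol equals 5.5 kcal/mol, beside 5.7 kcal/mol computed in the conductor-like model of acetonitrile, a distance of 0.2 kcal/mol, inside the margin; with nothing added the gap would be 1.8 kcal/mol.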